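In `COC(OC)[CH-:4][S@+:1](C)[CH2:7][CH:2]=[CH2:5]>>COC(OC)[C@@H:4]([CH2:5][CH:2]=[CH2:7])[S:1]C` one bond has to be made, C5-C4, and one has to be broken, C7-S1. As drawn, from left to right, this step is a [2,3]-sigmatropic rearrangement of an allylic sulfonium or ammonium ylide.

The reactant, `[CH2:5]=[CH:2][CH2:7][S@@+:1](C)[CH-:4]C(OC)OC`, is neutral overall but carries two formal charges on neighbouring atoms: plus on S1 and minus on C4. S1 has three carbon neighbours: a methyl group, C4 and C7. It is drawn with a defined configuration. C4 bears one hydrogen and one carbon substituent, the acetal carbon, which holds two methoxy groups and a hydrogen. C7 is a methylene group joined to S1 on one side and to C2 on the other. C2 bears one hydrogen and is double-bonded to C5, a terminal methylene group. The chain therefore runs from C4 through S1, C7 and C2 to C5, and its two ends are the atoms that become bonded. The acetal carbon, the two methoxy groups and the methyl group on S1 stand outside the list of changing bonds.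

Four bonds change. C5-C4 forms, joining the alkene end to the carbon with the formal negative charge. C7-S1 breaks. C2-C7 rises to a double bond, and C5-C2 drops to a single bond.

The product, `[CH2:7]=[CH:2][CH2:5][C@@H:4]([S:1]C)C(OC)OC`, is an isomer of the reactant and has no formal charges. Its new bond is C5-C4, and its alkene is now C2-C7, with C7 as the terminal methylene group. C4 now bears a hydrogen, S1, C5 and the acetal carbon, and it is drawn with a defined configuration. S1 is a neutral sulfide that holds the methyl group and C4.

Geometries from B3LYP-D3(BJ)/def2-SVP; on them electronic energies in the gas phase, barriers from the reactant at its lowest located minimum. Between B3LYP-D3(BJ)/def2-SVP and B3LYP-D3(BJ)/def2-TZVP this step's barrier moves by +2.0 kcal/mol: from 4.5 kcal/mol to 6.5 kcal/mol. Over 31 steps of the class, computed alike, that change has a median of +1.7 kcal/mol; its middle eight tenths run from -0.1 kcal/mol to +2.3 kcal/mol: this step lies inside that span. The barrier at B3LYP-D3(BJ)/def2-SVP with the class's median added came within 1.8 kcal/mol of the barrier at B3LYP-D3(BJ)/def2-TZVP in eight of ten or more of these steps: allow for as much on a next step of the class. This step's own sum, 6.2 kcal/mol, misses its barrier at B3LYP-D3(BJ)/def2-TZVP by 0.3 kcal/mol: within the allowance; with nothing added the two barriers lie 2.0 kcal/mol apart; this step is one of the 31 steps counted.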